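I begin with the drawing: `[CH2:7]=[N+:1]=[N-:6].C1C[CH:8]=[C:9](C2OCCO2)C1>>C1C[C@@H:8]2[CH2:7][N:1]=[N:6][C@:9]2(C2OCCO2)C1`. The alkene `[CH:8]1=[C:9](C2OCCO2)CCC1` has its double bond C8-C9 in a five-membered carbon ring. C9 carries the 1,3-dioxolan-2-yl group and has no hydrogen. C8, right beside it, carries one hydrogen and no group. The partner is `[CH2:7]=[N+:1]=[N-:6]`, with C7 and N6 as its two ends. Two bonds form: C7-C8 and N6-C9. C8-C9 drops to a single bond, and C7-N1 drops to a single bond too. I get `C1C[C@@H:8]2[CH2:7][N:1]=[N:6][C@:9]2(C2OCCO2)C1`, where C9 is bound to N6, C8, a ring carbon and the group.

Now the one change. The second alkene is `CC(C)(C)[C:9]1=[CH:8]CCC1`, with a tert-butyl group on C9, and it leads to `CC(C)(C)[C@:9]12CCC[C@H:8]1[CH2:7][N:1]=[N:6]2`. The varied group stands directly on an atom that takes a new bond. N6 arrives right at that carbon. I settle on that as the place to watch.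

What would the structures lead one to expect? The forecaster pictured the methyls of the tert-butyl group standing in the path of N6. The forecaster reasoned that the oxygens of the 1,3-dioxolan-2-yl group would leave a clearer approach. It thought those two oxygens would draw electron density from C9 and make both new bonds form with less effort. The forecaster assumed that tert-butyl would give a weak push of density the other way. It expected the 1,3-dioxolan-2-yl member to have the lower barrier. It also guessed a size for the gap.

Unless something else is named, an energy here is an electronic energy at ωB97M-V/def2-TZVP on geometries from B3LYP-D3(BJ)/def2-SVP in the gas phase and a barrier is counted from the separated molecules. On the direction, the blind forecast that the 1,3-dioxolan-2-yl member would have the lower barrier holds: the barrier in electronic energy above the separated molecules at ωB97M-V/def2-TZVP//B3LYP-D3(BJ)/def2-SVP in the gas phase for the 1,3-dioxolan-2-yl member, 14.7 kcal/mol, is lower than that for the tert-butyl member, 17.6 kcal/mol. The blind forecast of 2.5 kcal/mol for the gap by which the 1,3-dioxolan-2-yl member would lie below the other, both barriers taken in electronic energy above the separated molecules at ωB97M-V/def2-TZVP//B3LYP-D3(BJ)/def2-SVP in the gas phase, came out 0.4 kcal/mol too small, which counts as a hit. Member against member, the barrier in electronic energy above the separated molecules at ωB97M-V/def2-TZVP//B3LYP-D3(BJ)/def2-SVP in the gas phase of the tert-butyl member lies 2.9 kcal/mol above that of the 1,3-dioxolan-2-yl member.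

Next I open up the two transition states. I ask about N6-C9, the new bond at the carbon that carries the group, and then about C7-C8. I need a yardstick for this. Bond orders are Wiberg bond orders in the IAO basis, at B3LYP-D3(BJ)/def2-SVP. The two members are about the same in the mean share of their change in bond order that the two forming bonds have made, the share of its change in bond order that C7-C8 has made, the share of its change in bond order that N6-C9 has made and the synchronicity, all at the transition state. For the place on the path, the transition state is early in both members.

Now I go to the end of the step. There, the reaction energy in electronic energy between the separate, relaxed molecules of the two sides at ωB97M-V/def2-TZVP//B3LYP-D3(BJ)/def2-SVP in the gas phase for the 1,3-dioxolan-2-yl member, -43.6 kcal/mol, is lower than that for the tert-butyl member, -41.6 kcal/mol.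

One more check remains, with the barriers taken from the energies of the geometry calculation itself: the barrier in electronic energy above the separated molecules at B3LYP-D3(BJ)/def2-SVP in the gas phase for the 1,3-dioxolan-2-yl member, 10.8 kcal/mol, is lower than that for the tert-butyl member, 13.4 kcal/mol.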